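Which bonds are made and which are changed in the step `CCC(=O)c1cccc([C:5]#[N+:9][S-:6])c1.Cl[C:7]#[CH:1]>>CCC(=O)c1cccc(-[c:5]2[n:9][s:6][cH:1][c:7]2Cl)c1`, and what does its barrier tell about a next step of its class? As drawn, from left to right, this step is a 1,3-dipolar cycloaddition of a nitrile sulfide to an alkyne.

C5-C7 and S6-C1 have to be made, and these are the two bonds that form. No bond breaks outright; the bonds that change are C5-N9 and C7-C1, each drawn as a triple bond in the reactants.

The nitrile sulfide `CCC(=O)c1cccc([C:5]#[N+:9][S-:6])c1` is a benzene ring with two substituents in a meta relation. One substituent is the propanoyl group, a ketone carbonyl with an ethyl group on it, and it is untouched by the bond changes. The other is the reacting chain: C5 is attached to the benzene ring and triply bonded to N9, and N9 is bonded to S6. The formal charges of this chain are plus on N9 and minus on S6. Its two ends are C5 and S6, and N9 in the middle takes on no new neighbour.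

The alkyne `[CH:1]#[C:7]Cl` is chloroacetylene: C7 carries the chlorine, C1 carries the hydrogen, and the triple bond joins them. The alignment as drawn puts the chlorine-bearing C7 on C5 and the hydrogen-bearing C1 on S6.

The product `CCC(=O)c1cccc(-[c:5]2[n:9][s:6][cH:1][c:7]2Cl)c1` holds a new five-membered ring, an isothiazole. C5, N9, S6, C1 and C7 make up that ring, with the aryl group on C5, the chlorine on C7 and the hydrogen on C1, and the formal charges are gone. In its Kekulé form, C5-N9 and C7-C1 are double bonds.

Both barriers are electronic energies in the gas phase, counted from the separated molecules, on geometries from B3LYP-D3(BJ)/def2-SVP. This step's barrier is 7.6 kcal/mol at B3LYP-D3(BJ)/def2-SVP and 10.2 kcal/mol at B3LYP-D3(BJ)/def2-TZVP: it moves by +2.6 kcal/mol. That move has a median of +2.4 kcal/mol in its class (298 steps computed alike) and runs from +1.8 kcal/mol to +3.4 kcal/mol in eight of ten: this step lies inside that span. For a next step of this class computed alike: add the class's median to the barrier at B3LYP-D3(BJ)/def2-SVP and allow for 1.0 kcal/mol: so near the sum came to the barrier at B3LYP-D3(BJ)/def2-TZVP in eight of ten or more of these steps. This step's own sum, 10.0 kcal/mol, misses its barrier at B3LYP-D3(BJ)/def2-TZVP by 0.2 kcal/mol: within the allowance.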